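On seeing `CCCC=O` set beside `C=C` and `CC=O`, the forecaster thought of a methyl group that would have to cross a small ring. The labelled reaction is `O=[CH:2][CH2:3][CH2:7][CH3:1]>>[CH2:3]=[CH2:7].O=[CH:2][CH3:1]`. The terminal methyl carbon C1 is bonded to C7, C7 to C3, and C3 to the carbonyl carbon C2. C7-C1 breaks, C3-C2 breaks, and C1-C2 forms. C3 and C7 are left as the two carbons of the alkene. The four reacting atoms C2, C3, C7 and C1 close a ring of four atoms at the transition state.

How high should the barrier be? The forecaster reasoned that a carbon moving between two carbons would be a poor bridge, since it has no lone pair to offer. It reasoned that a single orbital on that carbon would have to overlap both partners at once. The carbonyl oxygen was expected to take up some charge, and the growing double bond was expected to give some help. The forecaster judged that this help would not outweigh the missing hydrogen and the missing heteroatom. A very high barrier was therefore expected.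

How far should the two breaking bonds be stretched? The forecaster argued that both would be stretched to about the same degree, since methyl and alkene should be released as one event. C7-C1 was expected to be slightly the longer of the two. The forecaster reasoned that the methyl group would have to be largely detached from C7 before it could bond to C2.

Where on the path should the saddle point lie? The forecaster pictured a forming bond still long and two breaking bonds about midway. It concluded that the transition state would sit in the middle of the path.

Now the geometry. The starting minimum has C3-C2 measuring 1.51 Å at the reactant end of the path and C7-C1 measuring 1.53 Å. At the optimised saddle point the bond next to the carbonyl group appears as C3-C2 measuring 1.70 Å at the transition state. For this distance, the forecast of 2.10 Å for C3-C2 is 0.40 Å longer than the calculated value.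

What of the bond that lets the methyl group go? The same structure has C7-C1 measuring 2.26 Å. The forecast of 2.15 Å for C7-C1 is 0.11 Å shorter than the calculated value and counts as a hit. Set side by side, C7-C1 at the transition state, 2.26 Å, is longer than C3-C2, 1.70 Å. The two breaking bonds are thus stretched more unequally than the forecaster expected.

The new bond remains to be placed. The migrating carbon is found with C1-C2 measuring 1.90 Å at the transition state, against C1-C2 measuring 1.50 Å at the product end of the path. The vibrational analysis shows a single imaginary frequency of 887i cm-1.

How far have the bonds come in terms of electrons? One convention is needed here: charges are IAO charges and bond orders are Wiberg bond orders in the IAO basis, at B3LYP-D3(BJ)/def2-SVP. By that count C7-C1 has made 72% of its change in bond order at the transition state, while C3-C2 has made 34% of its change in bond order. For the forming bond, C1-C2 has made 55% of its change in bond order. Over the whole ring, the three forming and breaking bonds have made 54% of their change in bond order on average. The alkene bond in the making is found as C3-C7 with a bond order of 1.23. On the place of the saddle point along the path, the blind forecast that the transition state would be central holds: the saddle point is central.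

Does the sequence of events have a word from the path itself? The path has a single stage, and along the path C7-C1 changes before C3-C2.

The energies come at the end, and they need their convention too: what follows is electronic energy at ωB97M-V/def2-TZVP on geometries from B3LYP-D3(BJ)/def2-SVP in the gas phase wherever nothing else is named, with each barrier counted from the minimum at the reactant end of the path. The fragmentation comes with a reaction energy of 24.5 kcal/mol in electronic energy between the minima at the two ends of the path at ωB97M-V/def2-TZVP//B3LYP-D3(BJ)/def2-SVP in the gas phase. The climb to the four-membered saddle point comes out as a 96.7 kcal/mol barrier in electronic energy above the minimum at the reactant end of the path at ωB97M-V/def2-TZVP//B3LYP-D3(BJ)/def2-SVP in the gas phase. As to that height, the blind forecast of 82.0 kcal/mol for the barrier in electronic energy above the minimum at the reactant end of the path at ωB97M-V/def2-TZVP//B3LYP-D3(BJ)/def2-SVP in the gas phase lies 14.7 kcal/mol under the calculated value.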